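`C[Si:6](C)(C)[CH2:5][C:4](c1ccc(Cl)cc1)=[O:2]`

The bond to make is Si6-O2 and the bond to break is Si6-C5, in this reaction: `C[Si:6](C)(C)[CH2:5][C:4](c1ccc(Cl)cc1)=[O:2]>>C[Si:6](C)(C)[O:2][C:4](c1ccc(Cl)cc1)=[CH2:5]`. As drawn, from left to right, this step is a 1,3-shift of a silyl group from carbon to oxygen.

On the left stands a ketone. Its carbonyl carbon C4 carries a double bond to O2, a benzene ring with chlorine at the para position, and the methylene carbon C5. C5 bears two hydrogens and Si6, the silicon of a trimethylsilyl group, and Si6 has four carbons around it: C5 and three methyls. O2 has C4 as its one neighbour.

On the right stands a silyl enol ether. Si6 now has three carbons and O2 around it. O2 has two neighbours, Si6 and C4. C4-O2 drops to a single bond, and C5-C4 rises to a double bond. C5 is a methylene end, held to C4 and its two hydrogens and to nothing else. The three atoms C5, C4 and O2 form the chain along which Si6 passes, from one end of the chain to the other.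

Reaction energies are differences between the reactant and the product, each at its lowest located minimum; the energies are electronic, in the gas phase; the geometries come from B3LYP-D3(BJ)/def2-SVP and stay the same at both levels. At M06-2X/def2-TZVP this step's reaction energy is -11.9 kcal/mol; at ωB97M-V/def2-TZVP it is -9.0 kcal/mol, a shift of +2.9 kcal/mol. Over 203 counted steps of this class, the median shift is +2.9 kcal/mol and eight of ten fall between +2.5 kcal/mol and +3.4 kcal/mol; this step is among those counted and lies inside that span. For a further step in this class, its reaction energy at M06-2X/def2-TZVP plus 2.9 kcal/mol stands for the one at ωB97M-V/def2-TZVP, with a margin of 0.5 kcal/mol, that span's farthest reach from its median; the margin is on the shift between the two levels alone, not on how accurate either level is. Worked on this step, -11.9 kcal/mol plus 2.9 kcal/mol makes -9.0 kcal/mol: the value at ωB97M-V/def2-TZVP, to the tenth.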